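`CN=[C:2]=[N:8]C.FC(F)[C:7](=[O:3])[OH:5]`

What changes, atom by atom, between the two sides of this step, and what correction separates its two reaction energies? A methyl group sits on each nitrogen of the carbodiimide, and a difluoromethyl group sits on C7, the carboxyl carbon of the acid: `CN=[C:2]=[N:8]C.FC(F)[C:7](=[O:3])[OH:5]>>C/N=[C:2](/[NH:8]C)[O:3][C:7](C(F)F)=[O:5]`. As drawn, from left to right, this step is an addition of a carboxylic acid to a carbodiimide over a ring of six, giving the O-acylisourea.

The left side holds two molecules. One is the carbodiimide, with C2 as its central carbon and N8 as one of its two nitrogens. The other is the carboxylic acid, in which O3 is the carbonyl oxygen and O5 the hydroxyl oxygen, the one that carries H5. The right side holds one molecule, the product, made of all the atoms of both. Two bonds are new on that side. C2-O3 forms and joins the carbonyl oxygen of the acid to the central carbon of the carbodiimide. N8-H5 forms and places the hydrogen on nitrogen, beside the methyl group of N8. One bond is gone: O5-H5 breaks. In the drawing N8-C2 drops to a single bond. O3-C7 drops to a single bond, and C7-O5 rises to a double bond. O3 now links C2 to C7, and O5 is the carbonyl oxygen at C7.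

Throughout this class two molecules become one; the geometries, the harmonic frequencies and the energies all come from one level, B3LYP-D3(BJ)/def2-SVP in the gas phase; both reaction energies are taken between the separate, relaxed molecules of the two sides, the reactant side's energy being taken off the product side's; free energies are for ideal gases at 298.15 K, each species at 1 atm. This step's reaction energy: -21.2 kcal/mol in electronic energy, -6.0 kcal/mol in free energy; the correction is +15.2 kcal/mol. By itself the entropy term is +13.0 kcal/mol: of two molecules' translation and rotation only one molecule's is left in the product; zero-point energy and thermal enthalpy make up the other +2.2 kcal/mol of the correction. Over 22,021 computed steps of every class in which two molecules become one (up to 28 non-hydrogen atoms), the corrections centre on a median of +18.1 kcal/mol, with four in five between +16.1 kcal/mol and +19.7 kcal/mol; a step of an unknown class can go by this: add 18.1 kcal/mol to its electronic reaction energy, give or take 2.0 kcal/mol. That count is mostly of cycloadditions, though, and a whole class of any kind can lie outside its margin, often at about 15 kcal/mol. Among 49 counted steps of this class the median correction is +15.1 kcal/mol; +14.5 kcal/mol to +16.5 kcal/mol holds four in five; the step told here stands inside that range. With the class known, add 15.1 kcal/mol to a further step's electronic reaction energy to get the one in free energy, with a margin of 1.4 kcal/mol (how far that range reaches from its median); such a margin covers the correction alone and says nothing of how accurate either reaction energy is. For this step the coarser estimate is -3.1 kcal/mol, the computed value -6.0 kcal/mol: 2.9 kcal/mol away, outside the coarser rule's margin of 2.0 kcal/mol. The class's rule, worked likewise: -21.2 kcal/mol plus 15.1 kcal/mol gives -6.1 kcal/mol, 0.1 kcal/mol from the computed -6.0 kcal/mol, inside the class's margin of 1.4 kcal/mol; of the two the class's rule lands nearer.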